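Which bonds change in `C[C:8](CC1CC1)=[O+:7][BH3-:5]>>C[C@H:8](CC1CC1)[O:7][BH2:5]`, and how high is the barrier of that step?

The step drawn here, read from left to right, is a hydride shift from boron to carbon in the Lewis adduct of a borane and a carbonyl compound.

Start with the groups at the reacting atoms. The reactant is a ketone bound through its oxygen, O7, to the boron atom B5. Its carbonyl carbon, C8, carries a methyl group and a methylene group, and that methylene group is bonded to a cyclopropyl group. O7 bears a formal positive charge. B5 bears a formal negative charge and carries three hydrogens, H5 among them. In the step, H5 passes from B5 to C8: H5-C8 forms, B5-H5 breaks, and C8-O7 drops to a single bond. The product is an alkoxyborane with no formal charges. Its C8 has four different neighbours, the former H5, O7, the methyl group and the methylene group, and is drawn as a stereocentre of one configuration. Its B5 has three neighbours: O7 and two hydrogens.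

Barriers are heights above the reactant at its lowest located minimum; every structure stays as optimised in the gas phase; a solvent model changes the energy alone; one level serves throughout, B3LYP-D3(BJ)/def2-SVP, and the energies are electronic. For this step a barrier of 16.4 kcal/mol in the gas phase stands beside one of 17.7 kcal/mol in a conductor-like polarizable continuum model of toluene: the change of medium shifts the barrier by +1.3 kcal/mol. In the class as counted, 257 steps, the median shift of the barrier is +1.5 kcal/mol; eight of ten lie between +1.1 kcal/mol and +1.9 kcal/mol; this step is one of the counted; it lies within that span. Should a further step of the class come up, the barrier in the gas phase plus 1.5 kcal/mol serves as the estimate of the one in the conductor-like model of toluene, in most cases within 0.4 kcal/mol (so far does the span reach from its median); such a margin leaves the continuum model's own error aside. On the present step 16.4 kcal/mol plus 1.5 kcal/mol comes out at 17.9 kcal/mol, and the calculation in the conductor-like model of toluene has 17.7 kcal/mol; the two lie 0.2 kcal/mol apart, inside the margin; without the 1.5 kcal/mol of the rule the gap is 1.3 kcal/mol.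

How often such an estimate holds was counted on some computed cases of the class; for further cases it may hold less often.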